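`C[C:7]#[N+:2][O-:4].CN(c1ccccc1)[C:3]#[N:1]>>CN(c1ccccc1)[c:3]1[o:4][n:2][c:7](C)[n:1]1`

`C=C[C:7]#[N+:2][O-:4].CN(c1ccccc1)[C:3]#[N:1]>>C=C[c:7]1[n:2][o:4][c:3](N(C)c2ccccc2)[n:1]1`

Each of the two reactions drawn here, read from left to right, is a 1,3-dipolar cycloaddition of a nitrile oxide to a cyano group.

Same in the methyl member and the vinyl member: the cyanamide partner, the nitrile oxide unit and the way the atoms pair up. The cyanamide has a cyano group, C3 triple-bonded to N1, and C3 carries an amino nitrogen that bears a methyl group and a phenyl ring. That nitrogen and its two groups take no part in the bond changes as drawn. The nitrile oxide is a chain of three atoms: C7 triple-bonded to N2, N2 singly bonded to O4, with a formal positive charge on N2 and a formal negative charge on O4. Two bonds form: C7-N1 joins the carbon end of the chain to the cyano nitrogen, and O4-C3 joins the oxygen end to the cyano carbon. No bond breaks as drawn. C7-N2 and N1-C3, triple bonds in the reactants, end up as bonds of the new ring. The one group that differs sits on C7: a methyl group in the methyl member, a vinyl group in the vinyl member. C7 is itself a reacting atom, one end of the new C7-N1 bond, which puts the group directly on an atom that gains a bond. Each product is a neutral oxadiazole, a ring of five atoms running C3, O4, N2, C7, N1. C3 keeps the amino group and C7 keeps its methyl or vinyl group.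

At 1.0 kcal/mol or less a gap counts as too close to call; each structure is the one optimised at B3LYP-D3(BJ)/def2-SVP, whatever the level of its energy; for either member a barrier is the height above the separated molecules; the barriers are given in electronic energy, in the gas phase. At B3LYP-D3(BJ)/def2-SVP the barrier is 8.6 kcal/mol for the methyl member and 7.4 kcal/mol for the vinyl member: the vinyl member has the lower barrier, by 1.2 kcal/mol. At ωB97M-V/def2-TZVP the calculation gives 12.0 kcal/mol for the methyl member and 11.6 kcal/mol for the vinyl member, a gap of 0.4 kcal/mol: too close to call. The barriers move by +3.4 kcal/mol for the methyl member and by +4.2 kcal/mol for the vinyl member between B3LYP-D3(BJ)/def2-SVP and ωB97M-V/def2-TZVP; the vinyl member's barrier less the methyl member's makes a gap of -1.2 kcal/mol before the change and of -0.4 kcal/mol after, a move of 0.8 kcal/mol. Over 60 counted pairs, made of 45 reactions of this class, the median size of a barrier's move is 3.9 kcal/mol, that of a gap's move 0.3 kcal/mol; 0.6 kcal/mol or less is the move of eight gaps in ten; of the 44 pairs whose gap is called at B3LYP-D3(BJ)/def2-SVP, the order at ωB97M-V/def2-TZVP is the same in 40, the reverse in none and too close to call in 4; this pair is one of those counted. As for a further pair of this class, carry the gap over from B3LYP-D3(BJ)/def2-SVP to ωB97M-V/def2-TZVP unchanged and allow 0.6 kcal/mol, which covers eight cases of ten; against a gap's 0.3 kcal/mol, a barrier's own median move is 3.9 kcal/mol: twice as much or more; what is counted is what the change of level does to a pair's gap, not the error of either level. For this pair the gap's move is 0.8 kcal/mol: beyond the 0.6 kcal/mol that covers eight cases of ten; and the order that is called at B3LYP-D3(BJ)/def2-SVP cannot be called at ωB97M-V/def2-TZVP.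

How often such an estimate holds was counted on some computed cases of the class; for further cases it may hold less often.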